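`[CH2:9]=[S+:3][O-:8].C[C:6](C)=[CH:1]C(F)F>>C[C:6]1(C)[CH2:9][S:3][O:8][C@@H:1]1C(F)F`

`[CH2:9]=[S+:3][O-:8].C[C:6](C)=[CH:1]C(F)(F)F>>C[C:6]1(C)[CH2:9][S:3][O:8][C@@H:1]1C(F)(F)F`

The two reactions drawn here belong to one class: read from left to right, each is a 1,3-dipolar cycloaddition of a sulfine (a thiocarbonyl oxide) to an alkene.

Single change between the two structures: the group on C1. The difluoromethyl member has two fluorines and one hydrogen on that group's carbon; the trifluoromethyl member has three fluorines there. Everything else in the drawings is identical. The sulfine is the same molecule in both members: a methylene end, C9, doubly bonded to the central sulfur S3, which carries the formal positive charge and is singly bonded to O8, which carries the formal negative charge. The alkene has its double bond between C6 and C1; C6 holds two methyl groups, and C1 holds one hydrogen and the fluorinated group. Now the bonds, same for both members. Two bonds form: C9-C6 and O8-C1. As drawn, no bond breaks outright: C9-S3 drops to a single bond, and C6-C1 drops to a single bond. Note the position: the changed group is attached directly to C1, an atom that gains a bond. Each product is a neutral, saturated five-membered ring, running C6, C9, S3, O8, C1 and back to C6, with the two methyl groups on C6 and the fluorinated group on C1, drawn as a stereocentre.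

The geometries come from B3LYP-D3(BJ)/def2-SVP for both levels; a gap is called only where it is larger than 1.0 kcal/mol; the kind of energy and the medium stay the same throughout: electronic energy, in the gas phase; either member's barrier starts from the separated molecules.

At B3LYP/def2-SVP one finds a barrier of 18.4 kcal/mol for the difluoromethyl member and of 20.8 kcal/mol for the trifluoromethyl member; between the two lies a gap of 2.4 kcal/mol, the difluoromethyl member being the lower.

At B3LYP-D3(BJ)/def2-SVP the calculation gives 9.2 kcal/mol for the difluoromethyl member and 11.5 kcal/mol for the trifluoromethyl member: the difluoromethyl member has the lower one, by 2.3 kcal/mol.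

Going from B3LYP/def2-SVP to B3LYP-D3(BJ)/def2-SVP, the barrier of the difluoromethyl member moves by -9.2 kcal/mol, that of the trifluoromethyl member by -9.3 kcal/mol; the gap between the two, counted as the trifluoromethyl member's barrier less the difluoromethyl member's, changes from +2.4 kcal/mol to +2.3 kcal/mol, by 0.1 kcal/mol.

For the 436 pairs counted in this class, which 356 reactions make up, by size, the median move is 10.2 kcal/mol for a barrier and 0.6 kcal/mol for a gap, and eight gaps of ten move by 1.1 kcal/mol or less; 280 of the pairs have a gap that is called at B3LYP/def2-SVP: at B3LYP-D3(BJ)/def2-SVP the order is kept in 250 of these, turned round in none and too close to call in 30; this pair is among those counted.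

With a further pair of the class in view, take the gap at B3LYP/def2-SVP as the estimate of the gap at B3LYP-D3(BJ)/def2-SVP, usually to within 1.1 kcal/mol; a barrier by itself moves by 10.2 kcal/mol in the median, at least twice as far as a gap (0.6 kcal/mol); these numbers leave aside how near either level comes to the truth.

This pair's gap moves by 0.1 kcal/mol, within the 1.1 kcal/mol that eight of ten keep; and the order stands: the lower barrier is the difluoromethyl member's at B3LYP/def2-SVP and at B3LYP-D3(BJ)/def2-SVP.

How often such an estimate holds was counted on some computed cases of the class; for further cases it may hold less often.

The def2-SVP basis is too small for the bonds of oxidised sulfur. With the geometries unchanged, a better level, ωB97M-V/def2-TZVP, gives barriers of 21.6 kcal/mol for the difluoromethyl member and 23.9 kcal/mol for the trifluoromethyl member.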